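`[CH2:9]=[CH2:8].C1CCC([C:5](=[O:3])[O:2][OH:1])C1>>[CH2:9]1[CH2:8][O:1]1.C1CCC([C:5]([OH:3])=[O:2])C1`

`[CH2:9]=[CH2:8].Fc1c(F)c(F)c([C:5](=[O:3])[O:2][OH:1])c(F)c1F>>[CH2:9]1[CH2:8][O:1]1.Fc1c(F)c(F)c([C:5]([OH:3])=[O:2])c(F)c1F`

Taken from left to right as drawn, the one reaction is an epoxidation of an alkene by a peracid (the Prilezhaev reaction) and so is the other.

One change separates the two structures: the cyclopentyl member has a cyclopentyl ring on C5, and the pentafluorophenyl member has a pentafluorophenyl ring on C5. The left-hand side of each holds ethene, with C8 and C9 joined by a double bond, and a peracid. In the peracid, C5 has a double bond to O3 and a single bond to O2, O2 is bonded to O1, and O1 carries H1. The right-hand side of each holds oxirane, whose ring is closed by C8, C9 and O1, and a carboxylic acid: cyclopentanecarboxylic acid in the cyclopentyl member, pentafluorobenzoic acid in the pentafluorophenyl member.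

The bonds are the same for both members. C9-O1, C8-O1 and H1-O3 are new bonds on the right-hand side. O1-H1 and O1-O2 are lost. C9-C8 drops to a single bond. O2-C5 rises to a double bond, and C5-O3 drops to a single bond, so O3 now carries the former H1 and O2 is the carbonyl oxygen.

Now the changed group. On the left-hand side it sits directly on C5, an atom whose bonds change, and O1 lies two bonds from C5. On the right-hand side it is still on C5, in the acid. The oxirane holds no part of it.

Neither the kind of energy nor the level changes: each number is an electronic reaction energy at B3LYP-D3(BJ)/def2-SVP; lower means further towards the negative; at 1.0 kcal/mol or less apart, two reaction energies are too close to call; for both members the reaction energy is taken between the separate, relaxed molecules of the two sides, right-hand side less left-hand side; reactants and products keep their gas-phase structures, and the solvent model is applied to these in a single-point calculation.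

In the gas phase the reaction energy of the cyclopentyl member is -45.8 kcal/mol and that of the pentafluorophenyl member -47.8 kcal/mol, so that the pentafluorophenyl member lies 2.0 kcal/mol lower.

The reaction energies in a conductor-like polarizable continuum model of acetonitrile are -48.6 kcal/mol (the cyclopentyl member) and -51.1 kcal/mol (the pentafluorophenyl member): a difference of 2.5 kcal/mol, and the pentafluorophenyl member lies lower.

Subtracting the cyclopentyl member's reaction energy from the pentafluorophenyl member's gives the energy of a formal exchange: the pentafluorophenyl member's reaction forwards, the cyclopentyl member's backwards.

On going from the gas phase to the conductor-like model of acetonitrile the reaction energy of the cyclopentyl member shifts by -2.8 kcal/mol, the one of the pentafluorophenyl member by -3.3 kcal/mol; that takes the difference from -2.0 kcal/mol to -2.5 kcal/mol: a change of 0.5 kcal/mol.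

For 570 pairs from 412 reactions of the class, by size, reaction energies shift by 2.7 kcal/mol in the median and differences change by 0.3 kcal/mol; eight in ten differences change by no more than 0.8 kcal/mol; a lower member can be named in the gas phase in 314 pairs: in the conductor-like model of acetonitrile the same member is lower in 288, the other in none, and the call is too close in 26; this pair was itself counted.

Looking ahead to the next pair of this class, take the difference in the conductor-like model of acetonitrile to be its value in the gas phase: within 0.8 kcal/mol of that value eight times out of ten; of the 314 ranked pairs the ranking survives in 288; the 0.3 kcal/mol of a difference compares with 2.7 kcal/mol for a reaction energy on its own: at least double; agreement between the two settings is counted; the accuracy of the continuum model is a separate matter.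

This pair: a change of 0.5 kcal/mol in the difference, within the 0.8 kcal/mol that covers eight pairs in ten; in the gas phase as in the conductor-like model of acetonitrile, the lower reaction energy belongs to the pentafluorophenyl member.

How often such an estimate holds was counted on some computed cases of the class; for further cases it may hold less often.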